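A forecaster looking at this case had the drawn structures and the bonds that change in front of it, and no number from the calculation. The step as drawn is `CC(=O)[C:8](C)=[N+:7]=[N-:4].CC(C)[C:9]#[C:2]C>>CC(=O)[C@:8]1(C)[N:7]=[N:4][C:2](C)=[C:9]1C(C)C`. The step drawn here, read from left to right, is a 1,3-dipolar cycloaddition of a diazo compound to an alkyne. Partner A is `CC(=O)[C:8](C)=[N+:7]=[N-:4]`, which bears N4, N7 and C8, and partner B is `C[C:2]#[C:9]C(C)C`, which bears C2 and C9.

The drawings alone settle a good deal. In partner A, C8 carries a methyl group and an acetyl group and is double-bonded to N7, which bears a formal positive charge, while the terminal nitrogen N4 bears a formal negative charge. In partner B, a triple bond joins C9 and C2, with an isopropyl group on C9 and a methyl group on C2. Two bonds form, C8-C9 and N4-C2. The drawn product is a ring of five atoms, C8, N7, N4, C2 and C9, with one double bond between N7 and N4 and another between C2 and C9.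

The forecaster reasoned that the acetyl group would make the dipole a poor nucleophile. It also reasoned that an alkyne with only alkyl groups would be a poor electrophile. The forecaster expected a mediocre frontier orbital match and a barrier pushed up by it. It argued that conjugation of the acetyl group should stabilise the diazo reactant more than the transition state. It assumed that the fusing of two molecules into one would add a further cost in free energy. For the geometry, the forecaster reasoned that C8 should carry the larger orbital coefficient, and that C8-C9 should be the more advanced of the two forming bonds. It reasoned that both forming bonds would remain distant from their final lengths, and that the alkyne would only have started to bend; it concluded that the transition state should come early on the path.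

The calculation locates a saddle point between the two sides. The path runs in one stage, and the saddle point has a single imaginary frequency of 440i cm-1. How high is the climb, and of what is it made? What follows is free energy (harmonic, 1 M) at ωB97M-V/def2-TZVP on geometries from B3LYP-D3(BJ)/def2-SVP in the gas phase, with each barrier counted from the separated molecules, wherever nothing else is named. With the orbitals of the two partners in view, the gap from the HOMO of partner A to the LUMO of partner B at B3LYP-D3(BJ)/def2-SVP, 7.7 eV, is larger than the gap from the HOMO of partner B to the LUMO of partner A at B3LYP-D3(BJ)/def2-SVP, 4.8 eV. The electronic cost of reaching the saddle point can be split by partner: the 21.1 kcal/mol of electronic energy to distort partner A, the 13.1 kcal/mol of electronic energy to distort partner B and the electronic interaction energy of -19.8 kcal/mol between them add up to the barrier of 14.4 kcal/mol in electronic energy above the separated molecules at B3LYP-D3(BJ)/def2-SVP in the gas phase. In free energy, the calculation arrives at a barrier of 31.4 kcal/mol at ωB97M-V/def2-TZVP//B3LYP-D3(BJ)/def2-SVP in the gas phase, in free energy (harmonic, 1 M), above the separated molecules. The blind forecast of 29.0 kcal/mol for the barrier in free energy (harmonic, 1 M) above the separated molecules at ωB97M-V/def2-TZVP//B3LYP-D3(BJ)/def2-SVP in the gas phase lies 2.4 kcal/mol under the calculated value. Across the whole step, the computed balance is a reaction energy of -32.4 kcal/mol at ωB97M-V/def2-TZVP//B3LYP-D3(BJ)/def2-SVP in the gas phase, in free energy (harmonic, 1 M), between the separate, relaxed molecules of the two sides.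

The geometry of the saddle point comes next. The optimised structure has a C8-C9 distance of 2.30 Å at the transition state. The forecast of 2.25 Å for C8-C9 is 0.05 Å shorter than the calculated value and counts as a hit. Along the nitrogen-carbon contact, the same structure has an N4-C2 distance of 2.19 Å, and the forecast of 2.45 Å for N4-C2 is 0.26 Å longer than the calculated value. For comparison, the finished ring has a C8-C9 distance of 1.51 Å at the product end of the path and an N4-C2 distance of 1.43 Å.

How far have the bonds come at the saddle point? By bond order is meant the Wiberg bond order in the IAO basis, by charge the IAO charge, at B3LYP-D3(BJ)/def2-SVP. Within the diazo group and the alkyne, the calculation shows a bond order of 1.24 for C8-N7 at the transition state, a bond order of 2.45 for C9-C2 and a bond order of 2.25 for N7-N4. The two forming bonds show a bond order of 0.27 for C8-C9 and a bond order of 0.30 for N4-C2. At the transition state, C8-C9 and N4-C2 are about equally far along, with a synchronicity of 0.99 at the transition state. Of the stretching of the two forming bonds in the imaginary mode, C8-C9 makes up 51%. On average the two forming bonds stand at 28% of their change in bond order at the transition state, and the blind forecast that the transition state would be early holds: this is an early transition state.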